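Bonds to make and break, read off the labels of `CC(=O)[C:4]1=[CH:13][CH2:5][CH2:1][CH:6]=[C:3]1C.N#C/[CH:8]=[CH:7]/C#N>>CC(=O)[c:4]1[cH:13][cH:5][cH:1][cH:6][c:3]1C.N#C[CH2:8][CH2:7]C#N`: H5-C8 and H1-C7 are new, H5-C5 and C1-H1 are gone. As drawn, from left to right, this step is a transfer of two hydrogens from a dihydroarene to an alkene, drawn as one step.

Left side, the dihydroarene: `CC(=O)[C:4]1=[CH:13][CH2:5][CH2:1][CH:6]=[C:3]1C`, a six-membered carbon ring running C4, C13, C5, C1, C6, C3 and back to C4. C4-C13 and C6-C3 are drawn double, and a single bond joins C4 to C3. C4 bears an acetyl group and C3 a methyl group. C13 and C6 carry one hydrogen each. C5 and C1 are ring neighbours, both methylene carbons. Note the surroundings of the two: C5 is bonded to C13, the ring carbon next to the acetyl-bearing C4, and C1 is bonded to C6, the ring carbon next to the methyl-bearing C3.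

The alkene is `N#C/[CH:8]=[CH:7]/C#N`: C8 and C7 share a double bond, each carries one hydrogen and one cyano group, and the two cyano groups are drawn trans.

Right side: `CC(=O)[c:4]1[cH:13][cH:5][cH:1][cH:6][c:3]1C`, a benzene ring on the same six carbons, and `N#C[CH2:8][CH2:7]C#N`, where C8 and C7 are methylene carbons, each with its cyano group. H5 passes from C5 to C8, and H1 passes from C1 to C7. C8-C7 drops to a single bond. C5-C1, C5-C13, C1-C6 and C4-C3, drawn single on the left, gain double-bond character in the ring on the right. C4-C13 and C6-C3, drawn double on the left, lose double-bond character there.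

One set of geometries, optimised at B3LYP-D3(BJ)/def2-SVP, serves both levels; a reaction energy is the difference between the separate, relaxed molecules of the two sides; the comparison is of electronic energies in the gas phase. For this step the calculation gives a reaction energy of -38.9 kcal/mol at M06-2X/def2-TZVP and of -38.4 kcal/mol at ωB97M-V/def2-TZVP; the shift is +0.5 kcal/mol. Within the class, over 50 counted steps, the shift has its median at +0.6 kcal/mol; +0.4 kcal/mol to +0.9 kcal/mol holds eight of ten; not among those counted, this step lies inside that span. Given a further step of the class, the estimate of the reaction energy at ωB97M-V/def2-TZVP is the value at M06-2X/def2-TZVP plus 0.6 kcal/mol, allowing 0.3 kcal/mol, that span's farthest reach from its median; such a margin covers the move from one level to the other and says nothing of the error left at the second. This step by the rule: -38.9 kcal/mol plus 0.6 kcal/mol comes to -38.3 kcal/mol; the calculation at ωB97M-V/def2-TZVP has -38.4 kcal/mol; the two values lie 0.1 kcal/mol apart, inside the margin; taken over unchanged, the value at M06-2X/def2-TZVP would lie 0.5 kcal/mol from the one at ωB97M-V/def2-TZVP.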